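The drawn reaction is `s1cc(nc1NC(c1n(nc(C)c1)Cc1ccccc1)=O)[CH2:5]N.C1(=O)[N:8]([O:4])C(=O)c2c1cccc2>>c1cc(Cn2c(C(Nc3nc([CH:5]N)cs3)=O)cc(n2)C)ccc1.c12c(cccc2)C([N:8]([OH:4])C1=O)=O`. On the left stands the substrate, whose thiazole ring bears the methylene carbon C5, and C5 carries an amino group and H5. Beside it stands the phthalimide oxyl, with O4 on N8, the nitrogen of a five-membered imide ring. On the right, the former H5 sits on O4, and C5 carries one hydrogen and the amino group. C5-H5 breaks and H5-O4 forms.

The reaction is a hydrogen atom transfer to the phthalimide N-oxyl radical.

How high should the barrier be? The forecaster had the structures, the changing bonds, the method and the questions, but no number. The forecaster reasoned that the radical left at C5 would be stabilised twice. It expected donation from the lone pair of the amino nitrogen and delocalisation into the thiazole ring. The forecaster judged that the breaking bond would be unusually weak, and it thought that the forming bond would be fairly strong. The forecaster argued that the electrophilic oxyl would suit the electron-rich carbon next to the amine, and that polar effects should lower the barrier further. The forecaster expected some binding between the partners to be lost in aligning for a near-linear transfer. It expected a small entropic penalty from lost soft modes, while it thought that the lost zero-point energy of the stretch should lower the barrier.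

How far should the bonds have changed at the transition state? The forecaster expected a moderately exothermic step, and it reasoned that the transition state should therefore be slightly early. It expected C5-H5 to be stretched, and it expected the forming H5-O4 bond to be slightly longer.

Now for the calculation. Numbers mean gas-phase free energy (298 K, 1 atm, low modes after Grimme), counted from the two partners' complex. OrbMol v2 (a neural network potential) yielded structures and energies. The potential approximates ωB97M-V/def2-TZVPD. A small network taught on like steps at the potential's target DFT level corrected each electronic energy.

What is the barrier? The calculation arrives at an 11.2 kcal/mol barrier. The blind forecast of 9.0 kcal/mol for the barrier proved 2.2 kcal/mol too low. Beside it, this step carries an energy of reaction of -5.9 kcal/mol between the two end minima, with the products still together as one complex. Only one starting arrangement and conformer of the partners was followed.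

What of the breaking bond? The optimised structures give a C5-H5 length of 1.10 Å at the path's reactant end and a C5-H5 distance of 1.25 Å at the saddle point. The guess of 1.26 Å for C5-H5 came out 0.01 Å too long.

What happens on the other side of the reacting oxygen? Across N8-O4 the computed structures have N8-O4 of length 1.25 Å at the path's reactant end, an N8-O4 distance of 1.31 Å at the transition state and an N8-O4 distance of 1.36 Å at the product end of the path.

What remains is the forming bond. The product holds an H5-O4 distance of 0.98 Å at the end of the path, and the saddle point holds an H5-O4 distance of 1.36 Å at the saddle point. The guess of 1.29 Å for H5-O4 was 0.07 Å too short. The saddle point lies below the separated partners. The correction enters the electronic energy only, and the thermal terms are the potential's own.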